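Which bonds must be made and which must change in `FC(F)(F)c1cccc([C:4]#[N+:9][N-:3][C:5](c2ccccc2)=[O:2])c1>>FC(F)(F)c1cccc(-[c:4]2[o:2][c:5](-c3ccccc3)[n:3][n:9]2)c1`, and what is the barrier of this step?

As drawn, from left to right, this step is a ring closure of an N-acyl nitrile imine to a 1,3,4-oxadiazole.

One bond has to be made: C4-O2, between the two ends of a chain of five atoms. No bond breaks outright, no atom leaves and no hydrogen moves. Three bonds that are already there change their order instead. C4-N9 is drawn as a triple bond in the reactant and becomes a bond of the new ring. N3-C5 rises to a double bond. C5-O2, the carbonyl bond of the reactant, drops to a single bond.

The reactant is one open-chain molecule, and the chain runs C4, N9, N3, C5, O2. C4 is triply bonded to N9, which bears the formal positive charge. N9 is singly bonded to N3, which bears the formal negative charge. N3 is singly bonded to C5, the carbonyl carbon, and O2 is the carbonyl oxygen, bonded to C5 alone. Beyond the chain, C4 carries a phenyl ring with a trifluoromethyl group in the meta position, and C5 carries an unsubstituted phenyl ring. Each carbon keeps its ring through the step.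

The product contains a new five-membered ring of two carbons, two neighbouring nitrogens and one oxygen, and it carries no formal charges. O2 now bears both C4 and C5, while N3 and N9 are ring nitrogens with no substituent.

B3LYP-D3(BJ)/def2-SVP, gas phase, for energies, geometries and harmonic frequencies alike; in this class one molecule passes through the saddle point, and both barriers count from the reactant at its lowest located minimum.

Vibrations keep half a quantum each even at absolute zero: the zero-point energy; its change on the way to the saddle point goes into the barrier.

In electronic energy 6.3 kcal/mol, with zero-point energy 5.9 kcal/mol: this reaction's correction comes to -0.4 kcal/mol.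

Over 97 counted reactions of the class: a median of -0.4 kcal/mol, -0.5 kcal/mol to -0.3 kcal/mol for four in five.

What to try on a further reaction of the class: take off 0.4 kcal/mol, allow a margin of 0.1 kcal/mol; at least four cases in five stayed inside that.

Here: 6.3 kcal/mol less 0.4 kcal/mol leaves 5.9 kcal/mol, against 5.9 kcal/mol computed: 0.0 kcal/mol apart, inside the margin.

How often such an estimate holds was counted on some computed cases of the class; for further cases it may hold less often.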